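`C[N-:5][N+:1]#[C:7]C(F)(F)F.CO[C:9]#[CH:2]>>CO[c:9]1[n:5](C)[n:1][c:7](C(F)(F)F)[cH:2]1`

`CC[C:7]#[N+:1][N-:5]C.CO[C:9]#[CH:2]>>CC[c:7]1[n:1][n:5](C)[c:9](OC)[cH:2]1`

The two reactions shown share their class: either one, taken from left to right as drawn, is a 1,3-dipolar cycloaddition of a nitrile imine to an alkyne.

Both the trifluoromethyl member and the ethyl member start from the same alkyne, `CO[C:9]#[CH:2]`, whose C9 carries the methoxy group and whose C2 carries hydrogen. Its partner on the left-hand side is in each case a nitrile imine with a methyl group and the formal negative charge on N5, the formal positive charge on N1, and a triple bond between N1 and C7. In the trifluoromethyl member this molecule is `C[N-:5][N+:1]#[C:7]C(F)(F)F`, in the ethyl member `CC[C:7]#[N+:1][N-:5]C`. The right-hand side of each reaction is a single uncharged molecule, `CO[c:9]1[n:5](C)[n:1][c:7](C(F)(F)F)[cH:2]1` for the trifluoromethyl member and `CC[c:7]1[n:1][n:5](C)[c:9](OC)[cH:2]1` for the ethyl member. Its five-membered ring runs through N5, N1, C7, C2 and C9. In both reactions two bonds form: C7-C2 joins the nitrile imine carbon to the hydrogen-bearing alkyne carbon, and N5-C9 joins the methylated nitrogen to the methoxy-bearing alkyne carbon. The triple bonds C7-N1 and C2-C9 of the left-hand side are gone, and both atom pairs are ring bonds on the right-hand side. The one group that changes between the members is the substituent on C7: trifluoromethyl in one, ethyl in the other. On both sides of each reaction it is bonded directly to C7, an atom of the new bond C7-C2.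

Two reaction energies within 1.0 kcal/mol of each other are too close to call; otherwise the more negative one is named as the lower; either member's reaction energy is a difference between the separate, relaxed molecules of the two sides: right-hand side less left-hand side; the four numbers rest on the structures optimised at B3LYP-D3(BJ)/def2-SVP; only the level changes; the reaction energies stay electronic and in the gas phase. The trifluoromethyl member has a reaction energy of -125.1 kcal/mol at B3LYP-D3(BJ)/def2-SVP, the ethyl member one of -119.5 kcal/mol; the difference comes to 5.6 kcal/mol, and the lower value belongs to the trifluoromethyl member. The trifluoromethyl member's reaction energy at ωB97M-V/def2-TZVP amounts to -127.1 kcal/mol, the ethyl member's to -121.6 kcal/mol: a difference of 5.5 kcal/mol, and the trifluoromethyl member lies lower. The difference, the ethyl member's reaction energy less the trifluoromethyl member's, is itself a reaction energy: that of a formal exchange, the ethyl member's reaction run forwards and the trifluoromethyl member's run backwards. As the level changes, the trifluoromethyl member's reaction energy shifts by -2.0 kcal/mol, the ethyl member's by -2.1 kcal/mol; the difference was +5.6 kcal/mol and becomes +5.5 kcal/mol: a change of 0.1 kcal/mol. For this class the count runs over 190 pairs, which draw on 199 reactions: signs aside, the median is 2.0 kcal/mol for a reaction energy's shift and 0.4 kcal/mol for a difference's change, and 1.1 kcal/mol bounds the change in eight pairs out of ten; a lower member can be named at B3LYP-D3(BJ)/def2-SVP in 136 pairs: at ωB97M-V/def2-TZVP the same member is lower in 126, the other in none, and the call is too close in 10; the pairs counted for the class include this pair. In the case of one more pair from this class, estimate the difference at ωB97M-V/def2-TZVP by the one at B3LYP-D3(BJ)/def2-SVP; eight times out of ten the two lie within 1.1 kcal/mol; of the 136 ranked pairs the ranking survives in 126; a difference changes by 0.4 kcal/mol in the median, a reaction energy on its own shifts by 2.0 kcal/mol: at least twice as much; what is measured is the change of level, not the error of either level. This pair: a change of 0.1 kcal/mol in the difference, within the 1.1 kcal/mol that covers eight pairs in ten; at B3LYP-D3(BJ)/def2-SVP as at ωB97M-V/def2-TZVP, the lower reaction energy belongs to the trifluoromethyl member.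

How often such an estimate holds was counted on some computed cases of the class; for further cases it may hold less often.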